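Which bonds have to be made and broken in this step: `NC(=O)/[CH:3]=[CH:8]/COC/[CH:7]=[CH:5]/[CH:9]=[CH2:1]>>NC(=O)[C@H:3]1[CH2:1][CH:9]=[CH:5][C@H:7]2COC[C@@H:8]21`?

The step drawn here, read from left to right, is an intramolecular Diels-Alder reaction.

Two bonds have to be made, C1-C3 and C7-C8, and no bond breaks outright. C1-C9, C5-C7 and C3-C8 each drop to a single bond, and C9-C5 rises to a double bond.

The reactant is one open chain. At one end stand C1, C9, C5 and C7, the diene, with C1 as its methylene end. C7 carries a methylene group, and an ether oxygen and a second methylene group link it to C8. C8 and C3 are the two carbons of the dienophile, and C3 carries an amide group.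

The product has two rings. C1, C9, C5, C7, C8 and C3 make up a six-membered ring of carbon atoms. It shares C7-C8 with a five-membered ring, which closes through the two methylene groups and the oxygen. C3, C7 and C8 are stereocentres in the product, each drawn with a defined configuration.

A reaction energy is the difference between the reactant and the product, each at its lowest located minimum; the energies are electronic, in the gas phase; the geometries come from B3LYP-D3(BJ)/def2-SVP and stay the same at both levels. At B3LYP-D3(BJ)/def2-SVP this step's reaction energy is -32.1 kcal/mol; at B3LYP-D3(BJ)/def2-TZVP it is -25.8 kcal/mol: the reaction energy shifts by +6.3 kcal/mol. In this class, with 360 steps counted, the same change of level shifts the reaction energy by +6.1 kcal/mol in the median, by +5.0 kcal/mol to +7.9 kcal/mol in eight of ten; this step is among those counted and lies inside that span. With a further step of this class in hand, add 6.1 kcal/mol to the value at B3LYP-D3(BJ)/def2-SVP, and the result estimates its reaction energy at B3LYP-D3(BJ)/def2-TZVP, with a margin of 1.8 kcal/mol, as far as that span reaches from the median; such a margin covers the move from one level to the other and says nothing of the error left at the second. Worked on this step, -32.1 kcal/mol plus 6.1 kcal/mol makes -26.0 kcal/mol, against -25.8 kcal/mol at B3LYP-D3(BJ)/def2-TZVP; the difference, 0.2 kcal/mol, is inside the margin. With the geometries unchanged, a better level, ωB97M-V/def2-TZVP, gives this step a reaction energy of -35.8 kcal/mol.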